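Read the groups at the reacting atoms straight off the drawing: `C/[C:6](c1cccc([N+](=O)[O-])c1)=[S+:9]\[O-:7].FC(F)(F)[C:1]#[CH:2]>>C[C@:6]1(c2cccc([N+](=O)[O-])c2)[S:9][O:7][C:1](C(F)(F)F)=[CH:2]1`. As drawn, from left to right, this step is a 1,3-dipolar cycloaddition of a sulfine (a thiocarbonyl oxide) to an alkyne.

What do you find on the sulfine? Its carbon, C6, carries a methyl group and a phenyl ring, and that ring has a nitro group meta to C6. C6 is doubly bonded to S9, which bears a formal positive charge, and S9 is singly bonded to O7, which bears a formal negative charge. You have three atoms in a row, with C6 and O7 at the two ends. And the alkyne? It is a terminal one: C1 carries a trifluoromethyl group, C2 carries one hydrogen, and a triple bond joins the two.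

Which end meets which? Follow the labels and you see that C6-C2 forms and O7-C1 forms. Two new bonds therefore join the two molecules: the carbon end of the sulfine goes to the alkyne carbon with the hydrogen, and the oxygen end goes to the alkyne carbon with the trifluoromethyl group. What gives way in exchange? C6-S9 drops to a single bond, and C2-C1 drops to a double bond. S9-O7 is drawn as a single bond on both sides. At the saddle point, C6, S9, O7, C1 and C2 form a ring of five atoms.

What is new in the product? It has a five-membered ring, and that ring carries no formal charges. C6 now bears the methyl group, the aryl ring, S9 and C2, and C1 bears the trifluoromethyl group and O7.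

Electronic energies in the gas phase, barriers from the separated molecules; both levels on geometries from B3LYP-D3(BJ)/def2-SVP. +8.8 kcal/mol: by so much this step's barrier moves from B3LYP-D3(BJ)/def2-SVP, 10.8 kcal/mol, to ωB97M-V/def2-TZVP, 19.6 kcal/mol. Over 511 steps of the class, computed alike, that change has a median of +10.6 kcal/mol; its middle eight tenths run from +9.5 kcal/mol to +11.7 kcal/mol: this step lies under the lower end of that span. The barrier at B3LYP-D3(BJ)/def2-SVP with the class's median added came within 1.1 kcal/mol of the barrier at ωB97M-V/def2-TZVP in eight of ten or more of these steps: allow for as much on a next step of the class. For this step the sum is 21.4 kcal/mol and the barrier at ωB97M-V/def2-TZVP 19.6 kcal/mol: 1.8 kcal/mol apart, outside the allowance.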